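At the reactant end of the path stands `[H]/N=C\[C:2]12N[C:1]1(C)[CH:7]=[CH:8]2`. Its core is bicyclic. C1 and C2 are bonded to each other and share the ring nitrogen, which makes a three-membered ring. The same two carbons are also linked through C7 and C8, which makes a four-membered ring holding the drawn double bond C8-C7. C1 bears the methyl group and C2 bears the imine side chain.

The product is `[H]/N=C\[c:2]1[nH][c:1](C)[cH:7][cH:8]1`, a single five-membered ring made of the nitrogen, C1, C7, C8 and C2. Only one bond goes: C2-C1 breaks, and the two small rings merge into one. The nitrogen stays bonded to both carbons throughout. No new bond is made between atoms that were unconnected.

What is open, then? How long is C2-C1 at successive places along the way, and what does it cost in energy to hold it there? Where on the path does the transition state lie? How high is the barrier?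

Two conventions are needed for following the bond: by bond order is meant the Wiberg bond order in the IAO basis, and unless something else is named, an energy here is an electronic energy at B3LYP-D3(BJ)/def2-SVP in the gas phase, and a barrier is counted from the minimum at the reactant end of the path.

What is the overall form of the path? In the calculation, the path runs in one stage.

The thing to look at in the middle of the stretch is the shared edge of the two small rings. There, at 53% of the stretch of the path in which the bonds change the electronic energy at B3LYP-D3(BJ)/def2-SVP in the gas phase is 17.4 kcal/mol above the minimum at the reactant end of the path, with C2-C1 at 1.84 Å (bond order 0.60).

Where is the mark of the bond's own change? The computed bond orders say that C2-C1 is half changed at 69% of the stretch of the path in which the bonds change.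

Where does the top of the profile lie? Following the energy along the path, the transition state comes at 86% of that stretch. As to its character, judged by how far the bond changes have come, the transition state is late.

How high is that top? The path's own level yields a barrier in electronic energy above the minimum at the reactant end of the path at B3LYP-D3(BJ)/def2-SVP in the gas phase that comes to 22.2 kcal/mol. A single-point energy on the same geometries returns a barrier in electronic energy above the minimum at the reactant end of the path at ωB97M-V/def2-TZVP//B3LYP-D3(BJ)/def2-SVP in the gas phase that comes to 26.3 kcal/mol.

What remains is the far side of the saddle, close to the end of the stretch. The separation of C1 and C2 across the ring is again the thing to watch, along with the energy that goes with it. On that side, at 95% of the stretch of the path in which the bonds change the electronic energy at B3LYP-D3(BJ)/def2-SVP in the gas phase is 21.7 kcal/mol above the minimum at the reactant end of the path, with C2-C1 at 2.05 Å (bond order 0.21).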